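The ring of atoms in which the bonds change takes its members from two molecules, labelled at the reacting atoms in the reaction `N#C[C:6]([CH:1]=[CH2:7])=[CH2:9].C[C:5](c1ccccc1)=[S:3]>>C[C@@:5]1(c2ccccc2)[CH2:7][CH:1]=[C:6](C#N)[CH2:9][S:3]1`. The step drawn here, read from left to right, is a hetero-Diels-Alder reaction of a diene with a thiocarbonyl compound. The diene is a chain of four carbons, C7, C1, C6 and C9, drawn with double bonds at C7-C1 and C6-C9 and a single bond at C1-C6. C7 and C9 are its two methylene ends, C1 bears one hydrogen, and C6 carries the cyano group. The thiocarbonyl compound has a carbon-sulfur double bond, C5-S3, and C5 bears a methyl group and a phenyl group. At the saddle point the four carbons of the diene, together with C5 and S3, form a ring of six reacting atoms; the arrangement is endo, with phenyl as the reference group. Two bonds form: C7-C5 joins one methylene end of the diene to the thiocarbonyl carbon, and C9-S3 joins the other methylene end to sulfur. C5-S3 drops to a single bond. C7-C1 drops to a single bond, C6-C9 drops to a single bond, and C1-C6 rises to a double bond. The product is a six-membered ring holding one sulfur atom. C5 now bears four different groups, namely S3, C7, the methyl group and the phenyl group, and is a stereocentre. In this class two molecules meet at the saddle point; level, geometries and harmonic frequencies: B3LYP-D3(BJ)/def2-SVP; ideal gases, 298.15 K, 1 atm each; barriers count from the separated molecules. To reach a free energy of activation the electronic barrier is corrected for zero-point energy, for thermal enthalpy and, through minus the temperature times its change, for entropy. A correction of +15.2 kcal/mol leads from this step's barrier of 5.0 kcal/mol in electronic energy to 20.2 kcal/mol in free energy. Two molecules become one unit at the saddle point, so free motion turns into vibration: the entropy term alone comes to +14.5 kcal/mol. Counted over 148 of the class's steps, the correction has a median of +14.7 kcal/mol; the middle four fifths reach from +13.8 kcal/mol to +15.8 kcal/mol; the step told here lies inside that range. Once 14.7 kcal/mol was added, the electronic barrier came within the margin, 1.1 kcal/mol, of the barrier in free energy in at least four of five counted steps; estimate a further step likewise. For this step the sum is 19.7 kcal/mol, the computed barrier 20.2 kcal/mol: a gap of 0.5 kcal/mol, inside the margin. B3LYP-D3(BJ)/def2-SVP puts this step's electronic barrier too low: on the same geometries ωB97M-V/def2-TZVP gives 12.4 kcal/mol.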